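Note to self: read the groups off the drawing. In `[CH:2]#[N+:1][O-:4]` the carbon C2 bears one hydrogen and is triple-bonded to N1, and N1 carries the formal positive charge, with O4 on its far side carrying the formal negative charge. In `c1coc([CH:9]=[O:8])n1` the aldehyde carbon C9 bears one hydrogen, the carbonyl oxygen O8 and an oxazole ring, attached through the ring carbon that lies between the ring oxygen and the ring nitrogen. The whole step as drawn: `[CH:2]#[N+:1][O-:4].c1coc([CH:9]=[O:8])n1>>c1coc([C@H:9]2[O:4][N:1]=[CH:2][O:8]2)n1`. As drawn, from left to right, this step is a 1,3-dipolar cycloaddition of a nitrile oxide to a carbonyl group.

Two bonds form: C2-O8 joins the nitrile oxide carbon to the carbonyl oxygen, and O4-C9 joins the nitrile oxide oxygen to the aldehyde carbon. O8-C9 drops to a single bond. C2-N1, triple in the reactant, is drawn double in the product. The product `[CH:2]1=[N:1][O:4][C@H:9](c2ncco2)[O:8]1` has a five-membered ring, running C9, O4, N1, C2, O8 and back to C9, and it carries no formal charges. In it, C9 holds hydrogen, O4, O8 and the oxazole ring, and is drawn with one defined configuration.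

Every structure stays as optimised in the gas phase; a solvent model changes the energy alone; each barrier stands above the separated molecules; every barrier here is an electronic energy at B3LYP-D3(BJ)/def2-SVP. This step has a barrier of 12.4 kcal/mol in the gas phase and one of 14.7 kcal/mol in a conductor-like polarizable continuum model of acetonitrile: the change of medium shifts the barrier by +2.3 kcal/mol. Across the 72 steps counted in this class, the shifts centre on a median of +2.8 kcal/mol, with eight of ten inside +2.3 kcal/mol to +3.5 kcal/mol; this step belongs to those counted and lies at the lower edge of that span. As for a further step of this class, add 2.8 kcal/mol to the value in the gas phase, and the result estimates that step's barrier in the conductor-like model of acetonitrile; the margin on that is 0.7 kcal/mol, the farthest that the span runs from its median; what the margin covers is the shift's spread among the counted steps, not a model's error. On the present step 12.4 kcal/mol plus 2.8 kcal/mol comes out at 15.2 kcal/mol, while the conductor-like model of acetonitrile gives 14.7 kcal/mol; the two lie 0.5 kcal/mol apart, inside the margin; with nothing added the gap would be 2.3 kcal/mol.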